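Start with the groups, as drawn in `CS(=O)(=O)[C:1]([CH:5]=[CH2:4])=[CH2:3].N#C[C:6]#[C:8]C#N>>CS(=O)(=O)[C:1]1=[CH:5][CH2:4][C:6](C#N)=[C:8](C#N)[CH2:3]1`. The first molecule has two carbon-carbon double bonds, C1-C3 and C4-C5, joined through C1-C5. A methylsulfonyl group sits on C1, one of the two inner carbons of that four-carbon unit. The other inner carbon, C5, bears one hydrogen. The two outer carbons, C3 and C4, are methylene ends with no substituent. C3 is bonded directly to the sulfonyl-bearing C1, while C4 lies two bonds away from it. The second molecule is dicyanoacetylene: a carbon-carbon triple bond, C6-C8, with a cyano group on each of its carbons. As drawn, from left to right, this step is a Diels-Alder reaction with an alkyne as the dienophile.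

Two bonds form, both between carbons. C4-C6 joins one methylene end to one alkyne carbon, and C3-C8 joins the other methylene end to the other alkyne carbon. Inside the four-carbon unit the double bonds shift: C1-C5 rises to a double bond, C4-C5 drops to a single bond, and C1-C3 drops to a single bond. C6-C8 changes from a triple bond to a double bond. At the saddle point the reacting atoms form a ring of six atoms.

The product has a new six-membered carbon ring with two double bonds, C1-C5 and C6-C8, kept apart by the ring methylene carbons C3 and C4. The methylsulfonyl group now stands on a ring double-bond carbon, and C6 and C8 each bear a cyano group.

Both barriers are electronic energies in the gas phase, counted from the separated molecules, on geometries from B3LYP-D3(BJ)/def2-SVP. The barrier of this step: 16.0 kcal/mol at M06-2X/def2-TZVP; 15.7 kcal/mol at ωB97M-V/def2-TZVP; the move, -0.3 kcal/mol. In its class, 78 steps computed alike, the same change comes to +0.1 kcal/mol in the median and to between -0.5 kcal/mol and +0.7 kcal/mol in eight of ten: this step lies inside that span. Between M06-2X/def2-TZVP and ωB97M-V/def2-TZVP the class's median move is small, +0.1 kcal/mol: on a next step of this class computed alike it is the allowance that counts: 0.6 kcal/mol around the barrier at M06-2X/def2-TZVP with the median added, as in eight of ten or more of these steps. For this step too the sum came within the allowance: 16.1 kcal/mol, 0.4 kcal/mol from its barrier at ωB97M-V/def2-TZVP; with nothing added the two barriers lie 0.3 kcal/mol apart; this step is one of the 78 steps counted.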